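What do these two molecules become, and which atoms join up, in `C1CC1[N+:4](=[CH2:1])[O-:2].CS(=O)(=O)[C:8]#[N:7]>>CS(=O)(=O)[C:8]1=[N:7][CH2:1][N:4](C2CC2)[O:2]1`?

Look at what sits at the reacting atoms. The molecule `[CH2:1]=[N+:4]([O-:2])C1CC1` carries a cyclopropyl ring on N4, the nitrogen with the formal positive charge. N4 has a double bond to C1, a methylene carbon with two hydrogens and no other substituent, and a single bond to O2, the oxygen with the formal negative charge. The molecule `CS(=O)(=O)[C:8]#[N:7]` has a methylsulfonyl group on C8, and C8 has a triple bond to N7, a nitrogen with no further substituent.

As drawn, from left to right, this step is a 1,3-dipolar cycloaddition of a nitrone to a nitrile.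

The right side holds one molecule, `CS(=O)(=O)[C:8]1=[N:7][CH2:1][N:4](C2CC2)[O:2]1`, which has a five-membered ring of C1, N7, C8, O2 and N4. Two bonds are new there: C1-N7 joins the methylene carbon to the nitrile nitrogen, and O2-C8 joins the oxygen to the nitrile carbon. No bond is gone outright. C1-N4 drops to a single bond, and N7-C8 drops to a double bond, now inside the ring. The product carries no formal charge on N4 or O2.

All energies are electronic energies in the gas phase; reaction energies are differences between the separate, relaxed molecules of the two sides; both levels are run on one set of geometries, from B3LYP-D3(BJ)/def2-SVP. For this step the calculation gives a reaction energy of -34.1 kcal/mol at B3LYP-D3(BJ)/def2-SVP and of -27.9 kcal/mol at B3LYP-D3(BJ)/def2-TZVP; the shift is +6.2 kcal/mol. For this class (67 counted steps), shifts run from +6.0 kcal/mol to +8.2 kcal/mol in eight cases of ten, with a median of +7.3 kcal/mol; this step is among those counted and lies inside that span. Given a further step of the class, add 7.3 kcal/mol to the value at B3LYP-D3(BJ)/def2-SVP, and the result estimates that step's reaction energy at B3LYP-D3(BJ)/def2-TZVP, usually to within 1.3 kcal/mol, as far as that span reaches from the median; the margin tells how well the one level can stand in for the other in this class, not how accurate either is. Applied to this step, the rule turns -34.1 kcal/mol into -26.8 kcal/mol (plus 7.3 kcal/mol), against -27.9 kcal/mol at B3LYP-D3(BJ)/def2-TZVP; the difference, 1.1 kcal/mol, is inside the margin.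

How often such an estimate holds was counted on some computed cases of the class; for further cases it may hold less often.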